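How high is the barrier when the aryl group on this palladium complex adds across its alkene? An exam answer begins with the drawing, which takes a cationic aryl palladium complex of methyl acrylate to its inserted product: `[Pd+:4]<-1<-2(<-[CH:1](=[CH2:2]2)C(=O)OC)([c:5]2nc(cc(c2)NC(NNc2cc(C)c(C#N)cn2)=O)Cl)<-[P:6](c2ccccc2[P:3]1(C)C)(C)C>>[Pd+:4]1<-2(<-[P:3](c3c([P:6]2(C)C)cccc3)(C)C)<-[c:5]2([CH2:2][C@@H:1]1C(OC)=O)nc(Cl)cc(NC(=O)NNc1cc(c(cn1)C#N)C)c2`

What happens here is an insertion of an alkene into a bond between cationic palladium and an aryl carbon. As drawn, C5-C2 forms, Pd4-C2 breaks and Pd4-C5 loosens. The source of the energies and structures is OrbMol v2, a neural network potential. Reading the start atom by atom, Pd4 holds C5, a carbon of a pyridine ring; the ring nitrogen is bonded to C5, and the next ring carbon carries chlorine. The same ring bears a nitrogen that opens a chain, which runs through a carbonyl and a pair of bonded nitrogens to a second pyridine ring with a methyl and a cyano group. Pd4 also holds the alkene C1-C2, whose C2 carries two hydrogens and whose C1 carries the methyl ester. At the end C2 is a methylene group bonded to C1 and C5, and C1, still carrying the ester, is bonded to Pd4. In the starting complex Pd4 bears bis(dimethylphosphino)benzene. This is one step of the cycle, from a complex taken as already formed. At the start C5 stands across Pd4 from P3, at the end C1 from P6; rearranged forms were left out. At the start the alkene already lies in the plane of the other ligands, and the cost of turning it from an upright form is not counted.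

The forecaster was given the structures, the type of step, the method and a remark on the start, and no number. The forecaster began with the metal, a cationic, square-planar palladium held by a small, rigid, electron-rich chelate, and judged that the methyl groups on phosphorus added too little crowding to count. The narrow bite of that chelate, it reasoned, left room for the aryl group to swing towards the alkene, and the start needed little rotation to reach the reactive geometry. It took the strong donor P3 to have weakened the Pd4-C5 bond already, and it held that an aryl group migrates more easily than an alkyl group, its pi system keeping touch with the metal at the saddle point. Against this it set the ring nitrogen and the chlorine, which made the pyridyl less nucleophilic and pushed the barrier up a little. The ester, in its reading, polarised the alkene, leaving C2 electrophilic to take the aryl group while palladium stayed on C1, a favourable pairing offset by the weak hold of acrylate and a product bond of no special strength. For the energy of the step it weighed a new carbon-carbon sigma bond in place of the alkene pi bond, with a stabilising contact between metal and C5 kept, and called the product clearly downhill, though strained and short of a full ligand set. The saddle point it pictured as moderately early to central, with the Pd4-C5 bond only slightly stretched.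

The calculation now answers the opening question. OrbMol v2 imitates ωB97M-V/def2-TZVPD, and a small network trained at that level on similar steps corrected the electronic energies. The system is a cation with one charge, taken without a counterion. Counting starts at the first minimum, with gas-phase electronic energy, except where stated. The calculation gives a saddle point 9.2 kcal/mol above the start in electronic energy. A single starting conformer lies behind the barrier. The forecast of 13.0 kcal/mol for the barrier in electronic energy was 3.8 kcal/mol too high. The correction enters the electronic energy only, and the thermal terms are the potential's own. Adding them gives 8.8 kcal/mol as the free energy of activation at 298 K and one atmosphere (low modes after Grimme). The step ends 15.2 kcal/mol below its start in electronic energy. The free energy of the step at 298 K comes to -13.4 kcal/mol. For end minus start in electronic energy the forecast came to -11.0 kcal/mol, 4.2 kcal/mol too high.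

The geometry follows, taking the forming bond before the bonds of the metal. C5-C2 comes to 2.00 Å in the transition structure, against 2.62 Å at the start and 1.51 Å at the end. The guess for C5-C2 at the saddle, 2.03 Å, ended up 0.03 Å too long. At the start Pd4-C5 is 2.05 Å, at the transition state 2.14 Å. The guess of 2.10 Å for Pd4-C5 in the transition structure ended up 0.04 Å too short. At the start Pd4-C2 is 2.32 Å, at the saddle point 2.29 Å, at the end 2.75 Å. C1-C2 comes to 1.42 Å at the saddle point, against 1.36 Å at the start and 1.53 Å at the end. At the saddle point Pd4-C1 is 2.13 Å, at the end 2.09 Å. Pd4-P3 measures 2.28 Å at the transition state, against 2.36 Å at the start and 2.23 Å at the end. Pd4-P6 runs from 2.26 Å through 2.29 Å at the saddle point to 2.37 Å. C5 stays on Pd4 at the end in a looser hold, drawn as an arrow.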